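In `C[Si](C)(C)O[C:6](=[CH2:8])[CH2:4][N:3]=[N+:7]=[N-:1]>>C[Si](C)(C)O[C:6]([CH2:8][N:1]=[N+:7]=[N-:3])=[CH2:4]` the bond to make is N1-C8 and the bond to break is N3-C4. The step drawn here, read from left to right, is a [3,3]-sigmatropic shift of an allylic azide (Winstein rearrangement). The molecules on the two sides of this step are the same, though atoms have changed places: the step is degenerate. The molecule on the left is an allylic azide built on a chain of three carbons. C4 is a methylene carbon, singly bonded to C6 and carrying the azide through N3. C6, the middle carbon, also bears a trimethylsilyloxy group through its oxygen. C8 is the methylene end of the chain, doubly bonded to C6 and carrying only hydrogens. The azide runs from N3 through N7, which has the formal plus charge, to N1, the free end with the formal minus charge. On the right, C4-C6 rises to a double bond and C6-C8 drops to a single bond. C4 is now the methylene end of the chain. The azide now hangs from C8 through N1, and N3 is its free end, with the formal minus charge. Every barrier here is an electronic energy at B3LYP-D3(BJ)/def2-SVP; nothing was optimised in a solvent model: the gas-phase geometries are kept, and the energy in such a model is computed on them as they are; the zero of every barrier is the reactant at its lowest located minimum. For this step the calculation gives a barrier of 27.1 kcal/mol in the gas phase and of 25.8 kcal/mol in a conductor-like polarizable continuum model of acetonitrile: a change of -1.3 kcal/mol. Across the 140 steps counted in this class, the same change of medium shifts the barrier by -1.7 kcal/mol in the median, and by -2.6 kcal/mol to -0.7 kcal/mol in eight of ten; this step belongs to those counted and lies within that span. As for a further step of this class, its barrier in the gas phase less 1.7 kcal/mol stands for the one in the conductor-like model of acetonitrile, plus or minus 1.0 kcal/mol (so far does the span reach from its median); the margin speaks of the shift alone and leaves open whether the continuum model is right; at 1.0 kcal/mol the margin is over half of the median's 1.7 kcal/mol: the rule says which way the barrier shifts rather than how far. On the present step 27.1 kcal/mol less 1.7 kcal/mol comes out at 25.4 kcal/mol; computed in the conductor-like model of acetonitrile, the barrier is 25.8 kcal/mol, so that 0.4 kcal/mol lies between the two, inside the margin; without the 1.7 kcal/mol of the rule the gap is 1.3 kcal/mol.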